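Start with what is drawn: `C[N+:3](=[CH2:8])[N-:5]C(=O)C(F)(F)F.N#CC[C:6]#[CH:9]>>C[N:3]1[CH2:8][CH:9]=[C:6](CC#N)[N:5]1C(=O)C(F)(F)F`. On the left, N3 carries a methyl group and a double bond to the methylene end C8. Next to it, N5 carries the negative charge and a trifluoroacetyl group. In the alkyne, C9 has a bare hydrogen and C6 has the cyanomethyl group. The new bonds are C8-C9 and N5-C6, C6-C9 drops from a triple to a double bond, and C8-N3 drops to a single bond. The product `CN1CC=C(CC#N)N1C(=O)C(F)(F)F` is a five-membered ring with its two nitrogens side by side. The step drawn here, read from left to right, is a 1,3-dipolar cycloaddition of an azomethine imine to an alkyne.

How hard should this be? The forecaster pictured a climb that would pay for bending the linear alkyne and disturbing the dipole. It reasoned that the trifluoroacetyl group would pull density from N5 and make that end a poorer nucleophile. It judged that one saturated carbon would keep the cyanomethyl group from having much effect on C6 and C9. The forecaster concluded that neither partner would be strongly activated for the other, and it expected the barrier to be raised by that. For the overall change the forecaster reasoned that two new sigma bonds would replace a pi bond of the alkyne and the delocalised pi system of the dipole. It expected that to run downhill, and it thought the lost stabilisation of the dipole by the trifluoroacetyl group would temper the energy released.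

Now for the numbers. Unless something else is named, an energy here is an electronic energy at ωB97M-V/def2-TZVP on geometries from B3LYP-D3(BJ)/def2-SVP in the gas phase and a barrier is counted from the separated molecules. The calculation puts the saddle point at a 12.1 kcal/mol barrier in electronic energy above the separated molecules at ωB97M-V/def2-TZVP//B3LYP-D3(BJ)/def2-SVP in the gas phase. On that height, the blind forecast of 22.0 kcal/mol for the barrier in electronic energy above the separated molecules at ωB97M-V/def2-TZVP//B3LYP-D3(BJ)/def2-SVP in the gas phase came out 9.9 kcal/mol too high.

The partners also form a complex at the start of the path, and that gives a second place to begin the count. The same saddle point stands at a 12.3 kcal/mol barrier in electronic energy above the complex of the two partners at ωB97M-V/def2-TZVP//B3LYP-D3(BJ)/def2-SVP in the gas phase. Next, take the two starting points at the level that made the geometries. Counted from the complex of the two partners the barrier in electronic energy at B3LYP-D3(BJ)/def2-SVP in the gas phase is 3.1 kcal/mol higher than counted from the separated molecules. One caution: in a basis of this size each partner borrows the other's basis functions once the two are close, which lowers the complex and the transition state by a few kcal/mol against the separated molecules (basis-set superposition).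

Now keep the structures and change the method. Level after level on the same structures (the saddle point and the minima on both sides, from B3LYP-D3(BJ)/def2-SVP), the barrier in electronic energy above the separated molecules in the gas phase reads 6.3 kcal/mol at B3LYP-D3(BJ)/def2-SVP, 6.1 kcal/mol at PBE0-D3(BJ)/def2-SVP, 12.4 kcal/mol at ωB97X-D/6-311+G(d,p), 13.7 kcal/mol at ωB97X-D/def2-TZVP and 12.1 kcal/mol at ωB97M-V/def2-TZVP. Taking the shifts in turn, with B3LYP-D3(BJ)/def2-SVP as the reference, PBE0-D3(BJ)/def2-SVP//B3LYP-D3(BJ)/def2-SVP moves the barrier, counted from the separated molecules, by no more than 0.2 kcal/mol, in electronic energy in the gas phase: the two values count as about the same. Next, with B3LYP-D3(BJ)/def2-SVP as the reference, ωB97X-D/6-311+G(d,p)//B3LYP-D3(BJ)/def2-SVP gives a barrier, counted from the separated molecules, that is 6.1 kcal/mol higher, in electronic energy in the gas phase. In the same way, with B3LYP-D3(BJ)/def2-SVP as the reference, ωB97X-D/def2-TZVP//B3LYP-D3(BJ)/def2-SVP gives a barrier, counted from the separated molecules, that is 7.4 kcal/mol higher, in electronic energy in the gas phase.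

Last comes the surrounding medium. Going from the gas phase to a conductor-like polarizable continuum model of acetonitrile at B3LYP-D3(BJ)/def2-SVP, in electronic energy, raises the barrier, counted from the separated molecules, by 3.9 kcal/mol, and going from the gas phase to the SMD (solvation model based on density) continuum model of acetonitrile at B3LYP-D3(BJ)/def2-SVP, in electronic energy, raises the barrier, counted from the separated molecules, by 3.2 kcal/mol. For the other solvent, going from the gas phase to a conductor-like polarizable continuum model of toluene at B3LYP-D3(BJ)/def2-SVP, in electronic energy, raises the barrier, counted from the separated molecules, by 2.2 kcal/mol, and going from the gas phase to the SMD (solvation model based on density) continuum model of toluene at B3LYP-D3(BJ)/def2-SVP, in electronic energy, raises the barrier, counted from the separated molecules, by 1.4 kcal/mol.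

That leaves where the step leads. The path ends with a -61.6 kcal/mol reaction energy in electronic energy between the minima at the two ends of the path at ωB97M-V/def2-TZVP//B3LYP-D3(BJ)/def2-SVP in the gas phase. The step also has a -61.7 kcal/mol reaction energy in electronic energy between the separate, relaxed molecules of the two sides at ωB97M-V/def2-TZVP//B3LYP-D3(BJ)/def2-SVP in the gas phase. The geometry's own level shows a -60.8 kcal/mol reaction energy in electronic energy between the minima at the two ends of the path at B3LYP-D3(BJ)/def2-SVP in the gas phase. The blind forecast of -45.0 kcal/mol for the reaction energy in electronic energy between the separate, relaxed molecules of the two sides at ωB97M-V/def2-TZVP//B3LYP-D3(BJ)/def2-SVP in the gas phase came out 16.7 kcal/mol too high.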